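Study notes on one step: `CC[C@@:7]1(c2ccc(F)cc2)[CH2:8][C:6](=O)[O:4]1>>CC[C:7](c1ccc(F)cc1)=[O:4].O=[C:6]=[CH2:8]`.

The forecaster reasoned that this step should be intrinsically costly because two sigma bonds would have to go. The step drawn here, read from left to right, is a [2+2] cycloreversion of a beta-lactone to a ketene and a carbonyl compound.

Reading the drawing before going on. The lactone has a four-membered ring. The ring runs C7, C8, C6, O4 and back to C7. C7 is quaternary, carrying an ethyl group and a para-fluorophenyl group as well as its two ring neighbours. C8 is a methylene between C7 and C6, and C6 is the carbonyl carbon of the ring. C8-C7 and O4-C6 break. C8-C6 rises to a double bond in the ketene, and C7-O4 rises to a double bond in the ketone.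

Back to the forecaster, who looked at the substituents next. The forecaster expected a stretch of C8-C7 to put positive character on C7, where the aryl ring and the lone pairs of O4 would stabilise it. It reasoned that the negative character left at C8 would spread onto the ester carbonyl as an enolate. The forecaster judged that this distortion would be cheaper than breaking O4-C6 early on. The forecaster thought the para fluorine too remote to remove the benzylic stabilisation. It expected C8-C7 to be well extended at the transition state, and it expected O4-C6 to be only mildly stretched. The forecaster concluded that the transition state would be central, since one bond would be stretched a long way and the other a short way. It reasoned that the aryl and oxygen stabilisation would bring the free energy barrier somewhat under that of a fully synchronous process.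

Now the calculation, with the lengths of the two breaking bonds to begin with. The path opens with a C8-C7 distance of 1.55 Å at the reactant end of the path, and next comes a C8-C7 distance of 2.43 Å at the transition state. The forecast of 2.20 Å for C8-C7 came out 0.23 Å too short.

For the acyl bond the two values are an O4-C6 distance of 1.37 Å at the reactant end of the path and an O4-C6 distance of 1.60 Å at the transition state. The forecast of 1.70 Å for O4-C6 came out 0.10 Å too long, which counts as a hit.

Next, the electrons. By bond order is meant the Wiberg bond order in the IAO basis, by charge the IAO charge, at B3LYP-D3(BJ)/def2-SVP. The two breaking bonds show a C8-C7 bond order of 0.28 at the transition state and an O4-C6 bond order of 0.62. On the other side of the ledger stand a C8-C6 bond order of 1.37 and a C7-O4 bond order of 1.25. In terms of progress, C8-C7 has covered 71% of the way to its product bond order, and O4-C6 has covered 41% of the way to its product bond order. On average the two breaking bonds stand at 56% of their change in bond order. The step has a synchronicity of 0.73 at the transition state. At the transition state, C8-C7 is further along than O4-C6. The path runs in one stage. The blind forecast that the transition state would be central holds: this is a central transition state.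

Energy comes last in these notes. What follows is free energy (low modes after Grimme, 1 atm) at ωB97M-V/def2-TZVP on geometries from B3LYP-D3(BJ)/def2-SVP in the gas phase wherever nothing else is named, with each barrier counted from the reactant at its lowest located minimum. For the overall step the calculation gives a reaction energy in free energy (low modes after Grimme, 1 atm) between the separate, relaxed molecules of the two sides at ωB97M-V/def2-TZVP//B3LYP-D3(BJ)/def2-SVP in the gas phase that comes to 9.2 kcal/mol. The climb itself comes as a barrier in free energy (low modes after Grimme, 1 atm) above the reactant at its lowest located minimum at ωB97M-V/def2-TZVP//B3LYP-D3(BJ)/def2-SVP in the gas phase that comes to 51.4 kcal/mol. The blind forecast of 36.0 kcal/mol for the barrier in free energy (low modes after Grimme, 1 atm) above the reactant at its lowest located minimum at ωB97M-V/def2-TZVP//B3LYP-D3(BJ)/def2-SVP in the gas phase came out 15.4 kcal/mol too low.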